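`C[c:6]1[n:4][o:5][cH:1][cH:2]1`

The bonds that change lie among five atoms, C1, C2, C6, N4 and O5, and at the saddle point these reacting atoms form a ring of five. The starting molecule is `Cc1ccon1`, written with labels as `C[c:6]1[n:4][o:5][cH:1][cH:2]1`. A methyl group stands on C6, and C1 and C2 each carry one hydrogen.

What has to happen for this molecule to fall into two fragments? C6-C2 breaks and O5-C1 breaks. That frees C1 and C2 as `[CH:1]#[CH:2]`, in which C1-C2 rises to a triple bond. The other three atoms stay linked, with the methyl group still on C6 and with C6-N4 rising to a triple bond, and leave as `C[C:6]#[N+:4][O-:5]`, which is drawn with a positive formal charge on N4 and a negative one on O5. The whole step is `C[c:6]1[n:4][o:5][cH:1][cH:2]1>>C[C:6]#[N+:4][O-:5].[CH:1]#[CH:2]`.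

How high is the saddle point above the starting molecule, and how does that height move when the level of theory is changed? Before any energy is named, the convention: what follows is electronic energy at B3LYP-D3(BJ)/def2-SVP in the gas phase wherever nothing else is named, with each barrier counted from the minimum at the reactant end of the path. The calculation gives a barrier in electronic energy above the minimum at the reactant end of the path at B3LYP-D3(BJ)/def2-SVP in the gas phase that comes to 93.2 kcal/mol. Between the ends of the path it gives a reaction energy of 77.4 kcal/mol in electronic energy between the minima at the two ends of the path at B3LYP-D3(BJ)/def2-SVP in the gas phase.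

What does the dispersion term contribute to this barrier? With the term left out, the calculation gives a barrier in electronic energy above the minimum at the reactant end of the path at B3LYP/def2-SVP//B3LYP-D3(BJ)/def2-SVP in the gas phase that comes to 93.2 kcal/mol. By the calculation, at B3LYP-D3(BJ)/def2-SVP, in electronic energy, the D3(BJ) dispersion term moves the barrier, counted from the minimum at the reactant end of the path, by 0.0 kcal/mol, which counts as about the same. For the two ends of the path the calculation then gives a reaction energy of 75.0 kcal/mol in electronic energy between the minima at the two ends of the path at B3LYP/def2-SVP//B3LYP-D3(BJ)/def2-SVP in the gas phase.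

What does the next level say of the same structures? The calculation gives a barrier in electronic energy above the minimum at the reactant end of the path at M06-2X/def2-TZVP//B3LYP-D3(BJ)/def2-SVP in the gas phase that comes to 98.0 kcal/mol. Set against the level of the geometry, going from B3LYP-D3(BJ)/def2-SVP to M06-2X/def2-TZVP//B3LYP-D3(BJ)/def2-SVP, in electronic energy in the gas phase, raises the barrier, counted from the minimum at the reactant end of the path, by 4.9 kcal/mol. Alongside it stands a reaction energy of 77.3 kcal/mol in electronic energy between the minima at the two ends of the path at M06-2X/def2-TZVP//B3LYP-D3(BJ)/def2-SVP in the gas phase.

And the remaining level? Here the calculation gives a barrier in electronic energy above the minimum at the reactant end of the path at ωB97M-V/def2-TZVP//B3LYP-D3(BJ)/def2-SVP in the gas phase that comes to 99.5 kcal/mol, and alongside it a reaction energy of 81.1 kcal/mol in electronic energy between the minima at the two ends of the path at ωB97M-V/def2-TZVP//B3LYP-D3(BJ)/def2-SVP in the gas phase. Set against the level of the geometry, going from B3LYP-D3(BJ)/def2-SVP to ωB97M-V/def2-TZVP//B3LYP-D3(BJ)/def2-SVP, in electronic energy in the gas phase, raises the barrier, counted from the minimum at the reactant end of the path, by 6.4 kcal/mol.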